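Notes to self on this step, as drawn: `C1(N)=C(C#N)[C@@H](c2cc(-c3cccc(N)c3)ccc2O1)CC(=O)OC[C:9]#[CH:8].c1c(ccc(OC)c1)[N:2]=[N+:1]=[N-:5]>>O=C(OC[c:9]1[n:5][n:1][n:2](-c2ccc(OC)cc2)[cH:8]1)C[C@@H]1c2c(ccc(-c3cc(ccc3)N)c2)OC(=C1C#N)N`. Reading the structures: C8 is the terminal alkyne carbon and bears one hydrogen. C9 bears a methylene group, and the oxygen on that methylene belongs to the ester of the substrate. The amino group, the cyano group and the aminophenyl ring of the substrate sit several bonds from C9. On the azide side, N2 bears the methoxyphenyl ring, N1 is the central nitrogen and N5 the terminal one. Two bonds form: C8-N2 and C9-N5. The reaction is a cycloaddition of an azide to a terminal alkyne that gives the 1,4-triazole.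

The forecaster saw the structures, the bonds that change, the method and what was asked, but no number. The forecaster reasoned that the barrier would come mostly from the cost of bending both partners. It expected the azide to lose its linearity and the alkyne to bend at both carbons. The forecaster reasoned from what simple azides and alkynes would need in the gas phase. The forecaster thought the methoxy group would change little. It reasoned that the ester oxygen would lower the alkyne's acceptor orbital by induction. It pictured a dispersion contact with the anisyl ring that would trim the barrier slightly.

For the two forming bonds, the forecaster reasoned that N2 would carry the largest coefficient in the azide's highest filled orbital. It thought C8 would be the unhindered and more electrophilic end of the alkyne. The forecaster concluded that C8-N2 should be shorter than C9-N5 at the saddle. The source of both geometries and energies is the neural network potential OrbMol v2. The potential imitates ωB97M-V/def2-TZVPD. Energies and geometries both carry a correction from a small network trained on similar steps at the potential's target DFT level.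

Now the saddle point itself. C8-N2 in the transition structure, 2.13 Å, and C9-N5, 2.13 Å, are about the same. For scale, the product has a C8-N2 distance of 1.35 Å at the path's end and C9-N5 at 1.36 Å at the end of the path. The blind forecast of 2.10 Å for C8-N2 at the transition state ended up 0.03 Å too short. At the substituted carbon, the guess of 2.25 Å for C9-N5 came out 0.12 Å too long.

How far have the bonds changed at the transition state? Bond orders (Wiberg) and charges are those of GFN2-xTB. The two forming bonds show C8-N2 with a bond order of 0.26 in the transition structure and C9-N5 with a bond order of 0.28. Between the alkyne carbons the saddle point has C8-C9 with a bond order of 2.58. Inside the azide it has N2-N1 with a bond order of 1.43 and N1-N5 with a bond order of 2.10.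

How high is the step? Energies are gas-phase electronic energy, measured from the separate molecules. The calculation arrives at a 14.0 kcal/mol barrier. The blind forecast of 21.0 kcal/mol for the barrier turned out 7.0 kcal/mol too high. Where does the step finish? For the product, the computation finds a -79.0 kcal/mol reaction energy, between the separate, relaxed molecules of the two sides. The path was followed from one initial conformer.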